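Trust nothing yet but the drawing. At the reactant end of the path there is one molecule, `CC(C)C[CH2:4][CH2:7][Se@@:8](C)=[O:2]`. Its selenium atom, Se8, carries a methyl group, a doubly bonded oxygen, O2, and the methylene carbon C7. C7 is bonded to C4, and C4 bears H4, a second hydrogen and an isobutyl group. The step in full is `CC(C)C[CH2:4][CH2:7][Se@@:8](C)=[O:2]>>CC(C)C[CH:4]=[CH2:7].C[Se:8][OH:2]`. The step drawn here, read from left to right, is a selenoxide syn elimination.

Compare the two sides atom by atom. On the left H4 sits on C4; on the right it sits on O2. The H4-O2 bond forms and the H4-C4 bond breaks. On the left Se8 is bonded to C7; on the right Se8 keeps its methyl group and O2 and has parted from C7. The C7-Se8 bond breaks. That makes one bond formed and two broken, and one molecule has become two. C4-C7 rises to a double bond, and Se8-O2 drops to a single bond.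

Through the drawn bonds, the way from H4 to O2 runs over C4, C7 and Se8. What it costs to carry H4 across, and how the bonds stand between the two sides, the drawing leaves open. The calculation has to answer, and its terms come first. Barriers are counted from the minimum at the reactant end of the path; unless something else is named they are given in electronic energy, in the gas phase, at B3LYP-D3(BJ)/def2-SVP. The bond orders are of Wiberg's kind, in the IAO basis.

A sceptic checks the bonds themselves: H4-O2, H4-C4 and C7-Se8. How long is each of them partway up the climb? 26% into the stretch of the path in which the bonds change, the electronic energy at B3LYP-D3(BJ)/def2-SVP in the gas phase stands at 12.2 kcal/mol above the minimum at the reactant end of the path; H4-O2 is 1.70 Å long (bond order 0.12), H4-C4 is 1.13 Å long (0.80), C7-Se8 is 2.35 Å long (0.69).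

Where does the transition state lie? The transition state lies at 47% of the stretch of the path in which the bonds change. And how high is it? The calculation finds an 18.7 kcal/mol barrier in electronic energy above the minimum at the reactant end of the path at B3LYP-D3(BJ)/def2-SVP in the gas phase. Beside it stands a 26.4 kcal/mol barrier in electronic energy above the minimum at the reactant end of the path at ωB97M-V/def2-TZVP//B3LYP-D3(BJ)/def2-SVP in the gas phase.

How far have H4-C4, H4-O2 and C7-Se8 moved there, counted in bond order? The three forming and breaking bonds have made 47% of their change in bond order at the transition state, on average: by that measure (under 40% early, over 60% late) it is central; where it lies on the way, in per cent of the stretch, is another measure.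

Beyond the transition state, what has become of H4-O2, H4-C4 and C7-Se8? 50% into the stretch of the path in which the bonds change, the electronic energy at B3LYP-D3(BJ)/def2-SVP in the gas phase stands at 17.1 kcal/mol above the minimum at the reactant end of the path; H4-O2 is 1.16 Å long (bond order 0.54), H4-C4 is 1.45 Å long (0.33), C7-Se8 is 2.51 Å long (0.36). The point at 50% of that stretch is not the path's end: its energy stands 23.8 kcal/mol above the minimum at the product end of the path. Then comes a reaction energy in electronic energy between the minima at the two ends of the path at B3LYP-D3(BJ)/def2-SVP in the gas phase that comes to -6.7 kcal/mol.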